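`CS(=O)(=O)[N:8]=[N+:6]=[N-:1].CCO[C:3]#[CH:7]`

The bonds to account for are N8-C3 and N1-C7, both new, in the reaction `CS(=O)(=O)[N:8]=[N+:6]=[N-:1].CCO[C:3]#[CH:7]>>CCO[c:3]1[n:8](S(C)(=O)=O)[n:6][n:1][cH:7]1`. As drawn, from left to right, this step is a 1,3-dipolar cycloaddition of an azide to an alkyne. Partner A is `CS(=O)(=O)[N:8]=[N+:6]=[N-:1]`, which bears N1, N6 and N8, and partner B is `[CH:7]#[C:3]OCC`, which bears C3 and C7. Partner A carries the sulfonyl group on N8; N1, its terminal nitrogen, stands at the other end of the chain, with N6 between them. Partner B carries the ethoxy group on C3 and a hydrogen on C7. The product is a ring of five atoms, three nitrogens and two carbons. The drawing marks no bond as lost, yet C3-C7 is a triple bond in partner B and belongs to the ring in the product, as do N8-N6 and N6-N1.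

What has to be known next? The drawing leaves open whether N8 reaches C3 at the pace of N1 reaching C7. The optimised saddle point has N8-C3 at 2.60 Å and N1-C7 at 2.00 Å at the transition state. How far has each bond come there? For this question, by bond order is meant the Wiberg bond order in the IAO basis, by charge the IAO charge, at B3LYP-D3(BJ)/def2-SVP. The bond order of N1-C7 at the transition state, 0.39, is larger than that of N8-C3, 0.12. N8-C3 has made 10% of its change in bond order at the transition state, and N1-C7 has made 29% of its change in bond order. And the sequence along the path? Along the path N1-C7 changes before N8-C3. The bonds present in the partners show an N8-N6 bond order of 1.36 at the transition state, an N6-N1 bond order of 2.09 and a C3-C7 bond order of 2.34.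

Where does this point lie between the two ends? The two forming bonds have made 20% of their change in bond order on average, and the transition state is early. Is there a stop on the way? The path has a single stage.

Which partner gives electrons? The frontier orbitals offer two pairings, and the gap from the HOMO of partner A to the LUMO of partner B at B3LYP-D3(BJ)/def2-SVP, 9.6 eV, is larger than the gap from the HOMO of partner B to the LUMO of partner A at B3LYP-D3(BJ)/def2-SVP, 4.5 eV.

Now the energies. The setting, unless another is named: electronic energy, ωB97M-V/def2-TZVP//B3LYP-D3(BJ)/def2-SVP, the gas phase, with a barrier measured from the complex of the two partners. What does it cost to bend each partner into shape? The electronic distortion energy of partner A at B3LYP-D3(BJ)/def2-SVP in the gas phase, 22.3 kcal/mol, is larger than that of partner B, 7.7 kcal/mol. What do the bent partners win back from each other? The calculation has an electronic interaction energy of -24.1 kcal/mol between the two distorted partners at the transition state at B3LYP-D3(BJ)/def2-SVP in the gas phase. The 22.3 kcal/mol of electronic energy to distort partner A, the 7.7 kcal/mol of electronic energy to distort partner B and the electronic interaction energy of -24.1 kcal/mol between them add up to the barrier of 5.9 kcal/mol in electronic energy above the separated molecules at B3LYP-D3(BJ)/def2-SVP in the gas phase. How high is the step from the complex on the better basis set? The computed answer is a 19.6 kcal/mol barrier in electronic energy above the complex of the two partners at ωB97M-V/def2-TZVP//B3LYP-D3(BJ)/def2-SVP in the gas phase. Where does the step end? The path arrives at a reaction energy that comes to -62.8 kcal/mol in electronic energy between the minima at the two ends of the path at ωB97M-V/def2-TZVP//B3LYP-D3(BJ)/def2-SVP in the gas phase.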